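`C[C:3]([CH:7]=[CH2:9])=[CH2:1].Fc1ccc(C[CH:2]=[O:6])cc1`

We start with what is on the board. In one molecule a methyl group sits on C3, and C3 carries a double bond to the methylene end C1 and a single bond to C7, which is doubly bonded to the methylene end C9. In the other molecule the aldehyde carbon C2 carries a double bond to O6, one hydrogen, and a methylene linked to a para-fluorophenyl ring. The whole step, as we draw it, is `C[C:3]([CH:7]=[CH2:9])=[CH2:1].Fc1ccc(C[CH:2]=[O:6])cc1>>C[C:3]1=[CH:7][CH2:9][O:6][C@@H:2](Cc2ccc(F)cc2)[CH2:1]1`.

The step drawn here, read from left to right, is a hetero-Diels-Alder reaction of a diene with a heterodienophile.

Reading the two sides, C1-C2 forms and C9-O6 forms, and the product ring holds six atoms: C1, C2, O6, C9, C7 and C3. On the same drawing C3-C7 rises to a double bond, while C1-C3, C7-C9 and C2-O6 each drop to a single bond. The saddle point we follow is the exo one, and its reacting atoms form a ring of six.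

How high should the climb be from the structures alone? The forecaster reasoned that an aldehyde carbonyl is a poor dienophile toward a plain hydrocarbon diene with no Lewis acid present. It reasoned that the alkyl group on C2 is only weakly donating and gives no activation. The forecaster expected a barrier above those of all-carbon cycloadditions. And where should the step end? The forecaster reasoned that two pi bonds give way to two sigma bonds. The forecaster thought the strong carbon-oxygen pi bond would make the step less exothermic than an all-carbon cycloaddition, but that it would still run downhill in electronic energy.

One convention for the whole board: energies are given in electronic energy at ωB97M-V/def2-TZVP//B3LYP-D3(BJ)/def2-SVP in the gas phase and a barrier is counted from the separated molecules, unless something else is named. Now the climb itself: the calculation gives a barrier that comes to 24.2 kcal/mol above the separated molecules, in electronic energy at ωB97M-V/def2-TZVP//B3LYP-D3(BJ)/def2-SVP in the gas phase. On the height of this saddle point, the blind forecast of 28.0 kcal/mol for the barrier in electronic energy above the separated molecules at ωB97M-V/def2-TZVP//B3LYP-D3(BJ)/def2-SVP in the gas phase proved 3.8 kcal/mol too high.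

Next we keep the structures and change the method. Side by side, one set of structures, the saddle point and the minima on both sides as optimised at B3LYP-D3(BJ)/def2-SVP, gives a barrier in electronic energy above the separated molecules in the gas phase of 17.8 kcal/mol at B3LYP-D3(BJ)/def2-SVP, 20.5 kcal/mol at M06-2X/6-31G(d), 19.3 kcal/mol at PBE0-D3(BJ)/def2-TZVP, 25.2 kcal/mol at ωB97X-D/def2-TZVP and 24.2 kcal/mol at ωB97M-V/def2-TZVP. Each of these can be set against the functional of the geometry. One by one, with B3LYP-D3(BJ)/def2-SVP as the reference, M06-2X/6-31G(d)//B3LYP-D3(BJ)/def2-SVP gives a barrier, counted from the separated molecules, that is 2.7 kcal/mol higher, in electronic energy in the gas phase. Next, with B3LYP-D3(BJ)/def2-SVP as the reference, PBE0-D3(BJ)/def2-TZVP//B3LYP-D3(BJ)/def2-SVP gives a barrier, counted from the separated molecules, that is 1.5 kcal/mol higher, in electronic energy in the gas phase. And then, with B3LYP-D3(BJ)/def2-SVP as the reference, ωB97X-D/def2-TZVP//B3LYP-D3(BJ)/def2-SVP gives a barrier, counted from the separated molecules, that is 7.4 kcal/mol higher, in electronic energy in the gas phase.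

Last we bring in two solvents, each in two continuum models. For the first, the barrier, counted from the separated molecules, rises by 1.5 kcal/mol on the way from the gas phase into a conductor-like polarizable continuum model of acetonitrile, at B3LYP-D3(BJ)/def2-SVP, in electronic energy, and the barrier, counted from the separated molecules, rises by 1.5 kcal/mol on the way from the gas phase into the SMD (solvation model based on density) continuum model of acetonitrile, at B3LYP-D3(BJ)/def2-SVP, in electronic energy. For the second, the barrier, counted from the separated molecules, moves by 0.8 kcal/mol on the way from the gas phase into a conductor-like polarizable continuum model of toluene, at B3LYP-D3(BJ)/def2-SVP, in electronic energy: the two values count as about the same. With its other model, the barrier, counted from the separated molecules, rises by 1.1 kcal/mol on the way from the gas phase into the SMD (solvation model based on density) continuum model of toluene, at B3LYP-D3(BJ)/def2-SVP, in electronic energy.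

Where does the step lead? The step comes with a reaction energy that comes to -26.6 kcal/mol between the minima at the two ends of the path, in electronic energy at ωB97M-V/def2-TZVP//B3LYP-D3(BJ)/def2-SVP in the gas phase. We also write down a reaction energy that comes to -25.2 kcal/mol between the minima at the two ends of the path, in electronic energy at B3LYP-D3(BJ)/def2-SVP in the gas phase. It also has a reaction energy that comes to -29.0 kcal/mol between the separate, relaxed molecules of the two sides, in electronic energy at ωB97M-V/def2-TZVP//B3LYP-D3(BJ)/def2-SVP in the gas phase. The blind forecast of -19.0 kcal/mol for the reaction energy in electronic energy between the separate, relaxed molecules of the two sides at ωB97M-V/def2-TZVP//B3LYP-D3(BJ)/def2-SVP in the gas phase proved 10.0 kcal/mol too high.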